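`[CH:5]#[N+:8][NH-:4].C[C:9](C)=[CH:3]C=O`

The ring of atoms in which the bonds change has five members at the saddle point: C5, N8, N4, C9 and C3, taken in that order around it. The reaction as drawn is `[CH:5]#[N+:8][NH-:4].C[C:9](C)=[CH:3]C=O>>C[C:9]1(C)[NH:4][N:8]=[CH:5][C@@H:3]1C=O`. As drawn, from left to right, this step is a 1,3-dipolar cycloaddition of a nitrile imine to an alkene.

What does the three-atom partner bring to the ring? This partner, `[CH:5]#[N+:8][NH-:4]`, is a chain of C5, N8 and N4. C5 carries one hydrogen and is drawn with a triple bond to N8. N8 carries a formal positive charge and no hydrogen. N4 carries a formal negative charge and one hydrogen. The two ends of the chain are C5 and N4, and each bears hydrogen as its one substituent.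

What does the alkene bring? This partner, `C[C:9](C)=[CH:3]C=O`, has its double bond between C9 and C3. C9 carries two methyl groups and no hydrogen. C3 carries one hydrogen and an aldehyde group, whose carbon is bonded directly to C3. As drawn, the carbon-oxygen double bond of that group stands next to the carbon-carbon double bond. The aldehyde group appears unchanged on the other side of the arrow.

Which new bonds appear? Two bonds form, C5-C3 and N4-C9. The carbon end of the chain joins the alkene carbon that bears the aldehyde group, and the nitrogen end joins the carbon that bears the two methyl groups. A ring closes, and the product is `C[C:9]1(C)[NH:4][N:8]=[CH:5][C@@H:3]1C=O`.

What becomes of the bonds already present? No bond breaks as drawn. C3-C9 drops to a single bond. C5-N8 is drawn as a triple bond in the reactant and as a double bond in the product.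

What does the product carry at the former reacting atoms? N4 keeps its hydrogen and now stands between N8 and C9, and both formal charges are gone. C9 keeps its two methyl groups, and C5 keeps its hydrogen. C3 now bears four different groups: its hydrogen, the aldehyde group, C5 and C9.

Energies are electronic, at B3LYP-D3(BJ)/def2-SVP in the gas phase, counted from the complex of the two partners; how far a bond has come means the share made of its change in Wiberg bond order between the path's two ends. 12.2 kcal/mol is the barrier, -47.4 kcal/mol the reaction energy. At the saddle point C5-C3 measures 2.40 Å (bond order 0.22) and N4-C9 measures 2.23 Å (bond order 0.28).

At the saddle point the two forming bonds have come 26% of their way on the mean; its class, 273 steps computed alike, has a median of 23%, with eight of ten from 19% to 26%: this step lies at the upper edge of that span, within a point of its end. Cut in two at their median reaction energy, -56.0 kcal/mol, these steps part so: the more downhill half has its saddle points at a median of 22%, the other half at 25%: in this class the bonds have come less far at the saddle points of the more downhill steps; this step is of the less downhill half. Three classes computed alike, in the order of their median reaction energies, each with that median and with the median of how far the bonds have come at its saddle points: this step's class, 273 steps: -56.0 kcal/mol, 23%; a [2+2] cycloaddition of two ketenes to a cyclobutane-1,3-dione, 68 steps: -27.8 kcal/mol, 39%; a [2+2] cycloreversion of a cyclobutanone to a ketene and an alkene, 32 steps: +22.7 kcal/mol, 52%. On a next step of this step's class allow for 4 points to either side of the class's median: eight of ten or more of its steps lie within that; less far the more downhill that next step is. On the same geometries the more reliable ωB97M-V/def2-TZVP puts this step's reaction energy about 8 kcal/mol lower than B3LYP-D3(BJ)/def2-SVP does, which would make it about -55 kcal/mol. At ωB97M-V/def2-TZVP the median reaction energy for this step's class would be about -63 kcal/mol in place of -56.0 kcal/mol.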